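Which bonds have to be made and broken in `CS(=O)(=O)[N:9]=[N+:8]=[N-:2].C[CH:1]=[CH2:3]>>CS(=O)(=O)[N:9]1[N:8]=[N:2][CH2:3][C@@H:1]1C`? Read it with me. N9-C1 and N2-C3 are the two new bonds. Nothing comes apart outright as drawn: N9-N8 drops to a single bond, and C1-C3 drops to a single bond. Look at where the groups stand. N9 carries the sulfonyl group, C1 carries the methyl group, and C3 is the methylene end of the alkene. Close both new bonds and you have a five-membered ring in the product. As drawn, from left to right, this step is a 1,3-dipolar cycloaddition of an azide to an alkene. At the saddle point the reacting atoms form a ring of five atoms.

The saddle point and the minima on both sides were optimised at B3LYP-D3(BJ)/def2-SVP, and every other level you meet here is a single point on those structures. So what is open? How high is the barrier at each level, and how far does the number shift when you change level? For this text, the level is B3LYP-D3(BJ)/def2-SVP in the gas phase, the energies are given in electronic energy and a barrier is counted from the separated molecules, unless something else is named.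

Take the shifts one at a time, and begin with the dispersion term. What does it do here? At B3LYP-D3(BJ)/def2-SVP, in electronic energy, the D3(BJ) dispersion term lowers the barrier, counted from the separated molecules, by 7.1 kcal/mol. Now bring in a second functional on the same basis set. With B3LYP-D3(BJ)/def2-SVP as the reference, PBE0-D3(BJ)/def2-SVP//B3LYP-D3(BJ)/def2-SVP moves the barrier, counted from the separated molecules, by no more than 0.2 kcal/mol, in electronic energy in the gas phase: the two values count as about the same. Keep that functional and change the basis set. With B3LYP-D3(BJ)/def2-SVP as the reference, PBE0-D3(BJ)/def2-TZVP//B3LYP-D3(BJ)/def2-SVP gives a barrier, counted from the separated molecules, that is 3.7 kcal/mol higher, in electronic energy in the gas phase. Two other levels remain, each with a functional and a basis set of its own. With B3LYP-D3(BJ)/def2-SVP as the reference, M06-2X/6-311+G(d,p)//B3LYP-D3(BJ)/def2-SVP gives a barrier, counted from the separated molecules, that is 5.1 kcal/mol higher, in electronic energy in the gas phase. And the final one? With B3LYP-D3(BJ)/def2-SVP as the reference, ωB97X-D/6-311+G(d,p)//B3LYP-D3(BJ)/def2-SVP gives a barrier, counted from the separated molecules, that is 5.1 kcal/mol higher, in electronic energy in the gas phase.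

What are the barriers themselves? Begin from the level of the geometry, which gives a barrier of 11.0 kcal/mol in electronic energy above the separated molecules at B3LYP-D3(BJ)/def2-SVP in the gas phase. Take the dispersion term away and you arrive at a barrier of 18.1 kcal/mol in electronic energy above the separated molecules at B3LYP/def2-SVP//B3LYP-D3(BJ)/def2-SVP in the gas phase. The next pair of values you write down is a barrier of 11.2 kcal/mol in electronic energy above the separated molecules at PBE0-D3(BJ)/def2-SVP//B3LYP-D3(BJ)/def2-SVP in the gas phase and a barrier of 14.7 kcal/mol in electronic energy above the separated molecules at PBE0-D3(BJ)/def2-TZVP//B3LYP-D3(BJ)/def2-SVP in the gas phase. Then come a barrier of 16.1 kcal/mol in electronic energy above the separated molecules at M06-2X/6-311+G(d,p)//B3LYP-D3(BJ)/def2-SVP in the gas phase and a barrier of 16.1 kcal/mol in electronic energy above the separated molecules at ωB97X-D/6-311+G(d,p)//B3LYP-D3(BJ)/def2-SVP in the gas phase.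

Now move your eye to the far end of the path, where the ring stands finished. What does the whole step come to? In the same order of levels, the calculation has a reaction energy that comes to -29.8 kcal/mol in electronic energy between the separate, relaxed molecules of the two sides at B3LYP-D3(BJ)/def2-SVP in the gas phase. Beside it stands a reaction energy that comes to -22.3 kcal/mol in electronic energy between the separate, relaxed molecules of the two sides at B3LYP/def2-SVP//B3LYP-D3(BJ)/def2-SVP in the gas phase. Next you find a reaction energy that comes to -37.3 kcal/mol in electronic energy between the separate, relaxed molecules of the two sides at PBE0-D3(BJ)/def2-SVP//B3LYP-D3(BJ)/def2-SVP in the gas phase and a reaction energy that comes to -31.0 kcal/mol in electronic energy between the separate, relaxed molecules of the two sides at PBE0-D3(BJ)/def2-TZVP//B3LYP-D3(BJ)/def2-SVP in the gas phase. The list closes with a reaction energy that comes to -34.1 kcal/mol in electronic energy between the separate, relaxed molecules of the two sides at M06-2X/6-311+G(d,p)//B3LYP-D3(BJ)/def2-SVP in the gas phase and a reaction energy that comes to -33.0 kcal/mol in electronic energy between the separate, relaxed molecules of the two sides at ωB97X-D/6-311+G(d,p)//B3LYP-D3(BJ)/def2-SVP in the gas phase.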